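What do the drawn structures say before any energy is asked for? In `N[N:7]([NH:4][OH:3])[CH3:8]` the central nitrogen N7 carries three groups: the methyl carbon C8, an amino group, and N4. N4 bears one hydrogen and the oxygen O3, and O3 holds the hydrogen H3. On the product side stand methane, `[CH4:8]`, and the charged fragment `[NH2+]=[N:7][NH:4][O-:3]`, with a negative formal charge on O3 and a positive one on the terminal nitrogen. So H3 has to leave its oxygen and the methyl group has to leave its nitrogen: O3-H3 breaks, C8-N7 breaks, and C8-H3 forms. At the saddle point the reacting atoms H3, O3, N4, N7 and C8 make up a ring of five atoms.

A sceptic then asks what a barrier for this step means. From which point is it counted, and by which method? Here is the convention: the level is B3LYP-D3(BJ)/def2-SVP in the gas phase and the energies are given in electronic energy, unless something else is named; a barrier is counted from the minimum at the reactant end of the path. The saddle point and the minima on both sides were optimised at that level, and every other level is a single point on those geometries.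

How firmly does the number stand once the level is exchanged? What does leaving out the dispersion correction do to it? In the calculation, in electronic energy in the gas phase, the change from B3LYP-D3(BJ)/def2-SVP to B3LYP/def2-SVP//B3LYP-D3(BJ)/def2-SVP moves the barrier, counted from the minimum at the reactant end of the path, by 0.5 kcal/mol, which counts as about the same. And what follows when both the density functional and the basis set are exchanged? Here the computed result is that in electronic energy in the gas phase, the change from B3LYP-D3(BJ)/def2-SVP to ωB97M-V/def2-TZVP//B3LYP-D3(BJ)/def2-SVP raises the barrier, counted from the minimum at the reactant end of the path, by 9.6 kcal/mol.

Only now is it worth asking how high the barriers themselves are. On the geometries optimised at B3LYP-D3(BJ)/def2-SVP, the saddle point's and those of the minima on both sides, the barrier in electronic energy above the minimum at the reactant end of the path in the gas phase comes to 45.9 kcal/mol at B3LYP-D3(BJ)/def2-SVP, 46.3 kcal/mol at B3LYP/def2-SVP and 55.4 kcal/mol at ωB97M-V/def2-TZVP.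

What remains is the energy between the two ends of the path. At the geometry's own level the step has a reaction energy of -19.4 kcal/mol in electronic energy between the minima at the two ends of the path at B3LYP-D3(BJ)/def2-SVP in the gas phase. The second level yields a reaction energy of -20.5 kcal/mol in electronic energy between the minima at the two ends of the path at B3LYP/def2-SVP//B3LYP-D3(BJ)/def2-SVP in the gas phase. For the third level the calculation finds a reaction energy of -12.6 kcal/mol in electronic energy between the minima at the two ends of the path at ωB97M-V/def2-TZVP//B3LYP-D3(BJ)/def2-SVP in the gas phase.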